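The ketene `[O:3]=[C:8]=[CH:2][C:5](=[O:10])c1cc(F)cc(F)c1` has its reacting atoms in a short chain: C8 is the ketene carbon, double-bonded to O3 and to C2, and C2 bears one hydrogen and is joined to the carbonyl carbon C5, whose oxygen is O10. C5 also carries a phenyl ring with fluorine atoms at both meta positions. The partner `[O:1]=[CH:6]C(F)(F)F` is trifluoroacetaldehyde: its carbonyl carbon C6 bears one hydrogen and a trifluoromethyl group, and its oxygen is O1. The reaction as drawn is `Fc1cc(F)cc([C:5]([CH:2]=[C:8]=[O:3])=[O:10])c1.FC(F)(F)[CH:6]=[O:1]>>Fc1cc(F)cc([C:5]2=[CH:2][C:8](=[O:3])[O:1][C@H:6](C(F)(F)F)[O:10]2)c1`.

Read from atom to atom, the chain O10, C5, C2, C8 has two open ends, and the aldehyde offers the two atoms C6 and O1 to span them. Two bonds form, O10-C6 and C8-O1, and each joins an oxygen of one partner to a carbon of the other. The product is a six-membered ring of four carbons and two oxygens, running C5, C2, C8, O1, C6, O10. The bookkeeping of the remaining bonds comes from the drawing: O10-C5, C2-C8 and C6-O1 each drop to a single bond, and C5-C2 rises to a double bond. Three electron pairs are thus redistributed: those of three double bonds of the reactants reappear in the two new single bonds and the new double bond. C8 keeps O3 as drawn and ends as the carbonyl carbon of a ring ester. C6 ends bonded to O1, O10, hydrogen and the trifluoromethyl group, a stereocentre drawn with one configuration. The difluorophenyl ring stays on C5, now a carbon of the ring double bond. No atom leaves: the product holds every atom of both partners.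

No structure was relaxed in a solvent: each number there rests on single points at the gas-phase geometries and is set against the gas phase; energies are electronic, at B3LYP-D3(BJ)/def2-SVP, the barrier counted from the complex of the two partners; 0.5 kcal/mol or less counts as about the same. In the calculation, this ring closure has a barrier of 6.7 kcal/mol in the gas phase. Acetonitrile raises the barrier by 0.4 kcal/mol in the conductor-like model and raises it by 0.1 kcal/mol in SMD: both count as about the same as in the gas phase. Toluene raises the barrier by 0.2 kcal/mol in the conductor-like model and leaves it unchanged to the tenth of a kcal/mol in SMD: both count as about the same as in the gas phase. Acetonitrile and toluene leave the barrier about where the other does, 0.2 kcal/mol apart, both in the conductor-like model. By charge is meant the IAO charge. The labelled atoms are C2, C5, C8, O3 and O10 of the ketene and C6 and O1 of the aldehyde as drawn: at them O10-C6 and C8-O1 form, C5-C2 rises to a double bond, and O10-C5, C2-C8 and C6-O1 drop to single bonds. At the transition state the labelled atoms bear about as much charge, signs aside, as at the reactant end of the path. Of every 100 steps computed alike whose labelled atoms bear about as much charge, signs aside, at the transition state, acetonitrile in the conductor-like model lowers the barrier in 47, leaves it about the same in 35 and raises it in 18: this step is one of the 35 with about the same barrier; in SMD acetonitrile leaves this step's barrier about the same.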